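What stands on the reacting atoms before anything happens? The step as drawn is `Fc1c(F)c(F)c([C:1]#[CH:3])c(F)c1F.Cl[B:9](Cl)[Cl:4]>>Fc1c(F)c(F)c(/[C:1](=[CH:3]/[B:9](Cl)Cl)[Cl:4])c(F)c1F`. C1 carries a ring with five fluorine atoms, C3 carries one hydrogen, and a triple bond joins the two carbons. B9 carries three chlorine atoms, and Cl4 is one of them. On the right, C3 holds B9 and its hydrogen, C1 holds the ring and Cl4, and boron keeps two chlorine atoms. Two bonds form, C3-B9 and C1-Cl4, and one breaks, B9-Cl4. C3-C1, triple on the left, stands double on the right.

As drawn, from left to right, this step is a haloboration of an alkyne, boron and the halogen adding to one side over four centres.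

A drawing gives no energy, so what has to be known? How high is the saddle point between these two sides, and how much does that figure depend on the level at which it is taken? Where do the geometries come from? The saddle point and the minima on both sides were optimised at B3LYP-D3(BJ)/def2-SVP, and each other level below is a single point on those geometries. The setting, unless another is named: electronic energy, B3LYP-D3(BJ)/def2-SVP, the gas phase, with a barrier measured from the separated molecules.

What, then, is the barrier at the geometry's own level? The calculation gives a 10.3 kcal/mol barrier in electronic energy above the separated molecules at B3LYP-D3(BJ)/def2-SVP in the gas phase. And what separates the two sides of the reaction? Here the answer is a -18.8 kcal/mol reaction energy in electronic energy between the separate, relaxed molecules of the two sides at B3LYP-D3(BJ)/def2-SVP in the gas phase.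

Can these two figures be taken at face value? The first test changes the basis set alone. This single point has a 13.7 kcal/mol barrier in electronic energy above the separated molecules at B3LYP-D3(BJ)/def2-TZVP//B3LYP-D3(BJ)/def2-SVP in the gas phase. For the two sides it has a -15.9 kcal/mol reaction energy in electronic energy between the separate, relaxed molecules of the two sides at B3LYP-D3(BJ)/def2-TZVP//B3LYP-D3(BJ)/def2-SVP in the gas phase. How large is the shift in the barrier? Going from B3LYP-D3(BJ)/def2-SVP to B3LYP-D3(BJ)/def2-TZVP//B3LYP-D3(BJ)/def2-SVP, in electronic energy in the gas phase, raises the barrier, counted from the separated molecules, by 3.4 kcal/mol.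

What happens if the small basis set stays and another functional takes over? The answer for the barrier is a 7.5 kcal/mol barrier in electronic energy above the separated molecules at PBE0-D3(BJ)/def2-SVP//B3LYP-D3(BJ)/def2-SVP in the gas phase. The two sides now stand at a -22.1 kcal/mol reaction energy in electronic energy between the separate, relaxed molecules of the two sides at PBE0-D3(BJ)/def2-SVP//B3LYP-D3(BJ)/def2-SVP in the gas phase. And the shift? Going from B3LYP-D3(BJ)/def2-SVP to PBE0-D3(BJ)/def2-SVP//B3LYP-D3(BJ)/def2-SVP, in electronic energy in the gas phase, lowers the barrier, counted from the separated molecules, by 2.8 kcal/mol.

One level remains to be checked, and it differs from the geometry's own in functional and basis set at once. What does it report for the barrier? It reports a 16.8 kcal/mol barrier in electronic energy above the separated molecules at ωB97X-D/def2-TZVP//B3LYP-D3(BJ)/def2-SVP in the gas phase. For the two sides, the figure is a -15.6 kcal/mol reaction energy in electronic energy between the separate, relaxed molecules of the two sides at ωB97X-D/def2-TZVP//B3LYP-D3(BJ)/def2-SVP in the gas phase. How far apart are the two barriers, then? Going from B3LYP-D3(BJ)/def2-SVP to ωB97X-D/def2-TZVP//B3LYP-D3(BJ)/def2-SVP, in electronic energy in the gas phase, raises the barrier, counted from the separated molecules, by 6.5 kcal/mol.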